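`C[C:4](=[C:6]=O)/[CH:3]=[CH:9]/O`

Bonds to keep track of here: C9-C6, C4-C6, C4-C3 and C9-C3, in the reaction `C[C:4](=[C:6]=O)/[CH:3]=[CH:9]/O>>C[C:4]1=[CH:3][CH:9](O)[C:6]1=O`. A carbon-carbon bond forms, a carbon-carbon single bond becomes a double bond and two carbon-carbon double bonds become single bonds: this step and the other members of its class, steps that start from one molecule, taken from a public data set and computed anew, share this pattern of bonds. Membership goes by the changing bonds and by which of them share an atom, not by what else the molecule bears; the largest member has 10 non-hydrogen atoms. The reactant is an open-chain ketene carrying an enol arm. C4 is the ketene's inner carbon: it bears a methyl group, is double-bonded to C6 and is single-bonded to C3. C6 is the ketene's outer carbon, with its doubly bonded oxygen and C4 as its two neighbours. C3 bears one hydrogen and is double-bonded to C9. C9 bears one hydrogen and a hydroxyl group, and the double bond is drawn trans, with the hydroxyl group and C4 on opposite sides. C9 and C6 are the two ends of the carbon path C9, C3, C4, C6. C9-C6 forms, C4-C6 drops to a single bond, C4-C3 rises to a double bond, and C9-C3 drops to a single bond. The product is a cyclobutenone, a four-membered ring of C4, C3, C9 and C6. In it C6 is a ketone carbon, C9 is a saturated ring carbon bearing a hydrogen and the hydroxyl group, C4 bears the methyl group and C3 its hydrogen. The geometries come from B3LYP-D3(BJ)/def2-SVP; the barriers, electronic energies in the gas phase, count from the minimum at the reactant end of the path. 26.7 kcal/mol at M06-2X/def2-TZVP, 25.1 kcal/mol at ωB97M-V/def2-TZVP: this step's barrier moves by -1.6 kcal/mol between the two. In its class, 388 steps computed alike, the same change comes to -1.5 kcal/mol in the median and to between -1.9 kcal/mol and -1.1 kcal/mol in eight of ten: this step lies inside that span. The barrier at ωB97M-V/def2-TZVP of a next step computed alike is estimated by its barrier at M06-2X/def2-TZVP with the class's median added, give or take 0.4 kcal/mol: eight of ten or more of the counted steps lay inside. Taken as it is, this step's barrier at M06-2X/def2-TZVP misses the one at ωB97M-V/def2-TZVP by 1.6 kcal/mol; once the median is added the distance is 0.1 kcal/mol (the sum: 25.2 kcal/mol): within the allowance. This step is itself among the 388 steps counted.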